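`C=[C:8]=[CH2:1].CN(N)[C:5](=O)[O:9]C`

A carbonyl carbon C5 bearing a methoxy oxygen O9 meets the bare cumulated carbons of allene in `C=[C:8]=[CH2:1].CN(N)[C:5](=O)[O:9]C>>C=[C:8]([O:9]C)[CH2:1][C:5](=O)N(C)N`. The bonds that change in this step: a carbon-carbon bond forms, a carbon-oxygen bond forms, a carbon-oxygen bond breaks and a carbon-carbon double bond becomes a single bond; the members of its class, steps that start from two molecules, drawn from a public data set and recomputed here, share this pattern. Membership goes by the changing bonds and by which of them share an atom, not by what else the molecules bear; the largest member has 10 non-hydrogen atoms.

What does each molecule bring? Allene is three carbons joined by two double bonds, with two hydrogens on each end carbon; C1 is one of those ends, and C8 is the central carbon, which bears no hydrogen. The other molecule is a carbamate ester: C5 carries the carbonyl oxygen, O9 with its methyl group, and a nitrogen that bears a methyl group and an amino group.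

Which bonds change, and between which atoms? C5-O9 breaks. C1-C5 forms between the end carbon of allene and the carbonyl carbon, and C8-O9 forms between the central carbon and the methoxy oxygen. C1-C8 drops to a single bond.

How many atoms make up the reacting core at the saddle point? There the reacting atoms C1, C5, O9 and C8 form a ring of four atoms.

What is new in the product? C8 now carries the methoxy group as an enol ether. C1 links C8 to C5 as a methylene group. C5, with its methoxy oxygen gone, is the carbonyl carbon of a hydrazide.

On geometries from B3LYP-D3(BJ)/def2-SVP throughout: electronic energies in the gas phase, with barriers from the separated molecules. This step's barrier reads 52.7 kcal/mol at B3LYP-D3(BJ)/def2-SVP and 56.9 kcal/mol at ωB97M-V/def2-TZVP, a move by +4.2 kcal/mol. The 179 steps of its class computed alike show +5.3 kcal/mol in the median for that change, eight of ten between +2.7 kcal/mol and +9.2 kcal/mol: this step lies inside that span. For a next step of this class computed alike, add the class's median to its barrier at B3LYP-D3(BJ)/def2-SVP and allow 3.9 kcal/mol either way for the barrier at ωB97M-V/def2-TZVP: it held in eight of ten or more of these steps. If nothing is added, this step's barrier at B3LYP-D3(BJ)/def2-SVP is 4.2 kcal/mol off the one at ωB97M-V/def2-TZVP; the class's median added gives a sum of 58.0 kcal/mol, 1.1 kcal/mol away: within the allowance. This step belongs to the 179 steps counted.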